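Student: How far does the barrier of this ring closure differ from one level of theory to another?

Tutor: Let us begin with the two molecules as drawn. In `[CH:7]#[N+:9][NH-:1]` three atoms stand in a row: the carbon C7 with one hydrogen, the central nitrogen N9 with a formal positive charge, and the nitrogen N1 with one hydrogen and a formal negative charge. In `CC(=O)[C:4](C)=[CH2:6]` the alkene runs from the methylene end C6 to C4, and C4 bears a methyl group and an acetyl group. The product `CC(=O)[C@@:4]1(C)[NH:1][N:9]=[CH:7][CH2:6]1` tells us what has to happen. C7-C6 forms and N1-C4 forms, so a ring closes. C6-C4 drops to a single bond, and the triple bond C7-N9 is drawn as a double bond in the product. At the saddle point the reacting atoms form a ring of five atoms, with the carbonyl of the acetyl group s-cis to the reacting double bond C6-C4.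

Now the open questions. How high is the barrier? How large is the part of the dispersion term in it? What does each of the other levels do to the number? Before any energy, the convention: the level is B3LYP-D3(BJ)/def2-SVP in the gas phase and the energies are given in electronic energy, unless something else is named; a barrier is counted from the separated molecules. All other levels are single points on the structures optimised there.

The shifts come next, starting with the dispersion term: at B3LYP-D3(BJ)/def2-SVP, in electronic energy, the D3(BJ) dispersion term lowers the barrier, counted from the separated molecules, by 6.7 kcal/mol. With the same functional and the other basis set, going from B3LYP-D3(BJ)/def2-SVP to B3LYP-D3(BJ)/def2-TZVP//B3LYP-D3(BJ)/def2-SVP, in electronic energy in the gas phase, raises the barrier, counted from the separated molecules, by 3.0 kcal/mol. For the next functional, going from B3LYP-D3(BJ)/def2-SVP to PBE0-D3(BJ)/def2-TZVP//B3LYP-D3(BJ)/def2-SVP, in electronic energy in the gas phase, raises the barrier, counted from the separated molecules, by 1.9 kcal/mol. Then, going from B3LYP-D3(BJ)/def2-SVP to ωB97M-V/def2-TZVP//B3LYP-D3(BJ)/def2-SVP, in electronic energy in the gas phase, raises the barrier, counted from the separated molecules, by 4.3 kcal/mol. Finally, going from B3LYP-D3(BJ)/def2-SVP to ωB97X-D/def2-SVP//B3LYP-D3(BJ)/def2-SVP, in electronic energy in the gas phase, raises the barrier, counted from the separated molecules, by 2.8 kcal/mol.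

With the shifts told, here are the barriers themselves: keeping the structures of the saddle point and of the minima on both sides as B3LYP-D3(BJ)/def2-SVP gave them, the barrier in electronic energy above the separated molecules in the gas phase is 0.1 kcal/mol at B3LYP-D3(BJ)/def2-SVP, 6.8 kcal/mol at B3LYP/def2-SVP, 3.1 kcal/mol at B3LYP-D3(BJ)/def2-TZVP, 1.9 kcal/mol at PBE0-D3(BJ)/def2-TZVP, 4.4 kcal/mol at ωB97M-V/def2-TZVP and 2.9 kcal/mol at ωB97X-D/def2-SVP.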